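`[BH3-:9][NH3+:3].C/[N:8]=[CH:7]/C1CC1>>[BH2:9][NH2:3].C[NH:8][CH2:7]C1CC1`

`[BH3-:9][NH3+:3].C/[CH:7]=[N:8]/C>>[BH2:9][NH2:3].C[CH2:7][NH:8]C`

Each of the two reactions drawn here, read from left to right, is a transfer of two hydrogens from an amine borane to an imine.

The single change between the two structures is the group on C7, the imine carbon: the cyclopropyl member has a three-membered carbon ring joined there through one ring carbon, and the methyl member has a methyl group. In both members the imine has a double bond C7-N8, a hydrogen on C7 and a methyl group on N8. The other molecule in both is ammonia borane, with B9 bonded to N3, H3 on N3 and H9 on B9. The bonds H3-N3 and B9-H9 break, H3-N8 and H9-C7 form, and C7-N8 drops to a single bond. The changed group thus stands directly on C7, an atom that gains a bond. The products are aminoborane, with B9 bonded to N3, and a secondary amine with a methyl group on N8: its second group is cyclopropylmethyl in the cyclopropyl member and ethyl in the methyl member.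

Which barrier is the lower is said only for gaps over 1.0 kcal/mol; the level and the medium stay the same throughout: B3LYP-D3(BJ)/def2-SVP, in the gas phase; no structure is optimised anew for the other kind of energy: geometries and harmonic frequencies are those of B3LYP-D3(BJ)/def2-SVP; either member's barrier starts from the separated molecules; the free energies are for 298.15 K, each molecule taken as an ideal gas at 1 atm; two freely moving molecules have become one body at the saddle point, which trades translation and rotation for vibration, and the free energy counts this trade where the electronic energy does not.

In electronic energy the calculation gives 6.5 kcal/mol for the cyclopropyl member and 5.2 kcal/mol for the methyl member: the methyl member has the lower barrier, by 1.3 kcal/mol.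

The cyclopropyl member comes to a barrier of 15.7 kcal/mol in free energy, the methyl member to one of 14.9 kcal/mol: the two lie 0.8 kcal/mol apart, too close to call.

With the change of the kind of energy the cyclopropyl member's barrier moves by +9.2 kcal/mol and the methyl member's by +9.7 kcal/mol: the gap (the methyl member's barrier less the cyclopropyl member's) goes from -1.3 kcal/mol to -0.8 kcal/mol and so moves by 0.5 kcal/mol.

Taking the counted pairs of the class together, 78 pairs of 80 reactions, the same change of the kind of energy moves a barrier by 10.5 kcal/mol in the median and a pair's gap by 0.6 kcal/mol, sizes without sign; eight of ten gaps move by 1.1 kcal/mol or less; where the gap is called in electronic energy, in 46 pairs, the order holds in free energy in 34, turns in none and is too close to call in 12; this pair is among those counted.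

Should a further pair of this class come up, take the gap in electronic energy as the estimate of the gap in free energy, usually to within 1.1 kcal/mol; a barrier by itself moves by 10.5 kcal/mol in the median, at least twice as far as a gap (0.6 kcal/mol); the 1.1 kcal/mol comes from the spread of the gaps' moves and says nothing of the error of the harmonic treatment.

This pair's own move of the gap, 0.5 kcal/mol, lies within the 1.1 kcal/mol that covers eight cases of ten; the pair's order, called in electronic energy, comes too close to call in free energy.

How often such an estimate holds was counted on some computed cases of the class; for further cases it may hold less often.

Outside that comparison, on the same geometries, the more reliable ωB97M-V/def2-TZVP gives electronic barriers of 13.6 kcal/mol for the cyclopropyl member and 12.7 kcal/mol for the methyl member.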